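How far apart do two calculations on one set of geometries place the barrier of this step, and what allowance does its class give for a next step? In `[CH:1]#[C:9]Br`, C9 bears bromine and C1 bears a hydrogen, while in `C[S:8][OH:3]`, S8 bears a methyl group and O3 bears H3. The step as drawn is `Br[C:9]#[CH:1].C[S:8][OH:3]>>C[S@@:8]([C:9](Br)=[CH2:1])=[O:3]`. As drawn, from left to right, this step is a syn addition of a sulfenic acid to an alkyne over five centres, giving the vinyl sulfoxide. Two bonds form: C9-S8, which puts sulfur on the carbon that bears bromine, and C1-H3, on the terminal carbon of the alkyne. O3-H3 breaks. C1-C9 is drawn triple in the alkyne and double in the product. New in `[CH2:1]=[C:9](Br)[S@:8](C)=[O:3]` are the two hydrogens on C1, bromine and S8 together on C9, and a sulfur-oxygen bond drawn double.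

Gas phase, electronic energies, barriers from the separated molecules; the geometries come from B3LYP-D3(BJ)/def2-SVP. This step's barrier reads 10.1 kcal/mol at B3LYP/def2-SVP and 4.1 kcal/mol at B3LYP-D3(BJ)/def2-SVP, a move by -6.0 kcal/mol. Eight of ten of the 338 steps of its class computed alike show a move between -9.1 kcal/mol and -5.1 kcal/mol, with a median of -6.4 kcal/mol: this step lies inside that span. Take what B3LYP/def2-SVP gives for the barrier of a next step computed alike, add the class's median, and the result estimates the B3LYP-D3(BJ)/def2-SVP barrier within an allowance of 2.7 kcal/mol: for eight of ten or more of the counted steps the allowance was enough. Left as it stands, this step's 10.1 kcal/mol at B3LYP/def2-SVP lies 6.0 kcal/mol from its barrier at B3LYP-D3(BJ)/def2-SVP; the class's median added gives a sum of 3.7 kcal/mol, 0.4 kcal/mol away: within the allowance. This step is itself among the 338 steps counted.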